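`[N-:2]=[N+:1]=[O:7].CC(C)(C)[CH:5]=[CH2:3]>>CC(C)(C)[C@H:5]1[N:2]=[N:1][O:7][CH2:3]1`

`[N-:2]=[N+:1]=[O:7].C1CC([CH:5]=[CH2:3])C1>>C1CC([C@@H:5]2[N:2]=[N:1][O:7][CH2:3]2)C1`

The two reactions drawn here belong to one class: read from left to right, each is a 1,3-dipolar cycloaddition of nitrous oxide to an alkene.

Both reactions share nitrous oxide, a chain of three atoms in which N1 stands between N2 and O7, with a negative formal charge on N2 and a positive one on N1. Both also share the reacting alkene unit: C3 is a terminal methylene carbon, double-bonded to C5, which carries one hydrogen. In both, O7-C3 forms and N2-C5 forms, and no bond is drawn as breaking; O7-N1 drops to a single bond and C3-C5 drops to a single bond. The one change is the group on C5, an atom of a new bond: the tert-butyl member carries there a quaternary carbon with three methyl groups, the cyclobutyl member a four-membered carbon ring joined through one ring carbon. Each product is a ring of five atoms, C5, N2, N1, O7 and C3, with that group on C5 and a double bond between N2 and N1.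

The energies at both levels rest on the geometries optimised at B3LYP-D3(BJ)/def2-SVP; a barrier means, for both members, the height above the separated molecules; two barriers that lie 1.0 kcal/mol or less apart count as too close to call; electronic energy and the gas phase apply to every barrier here. The barriers at B3LYP/def2-SVP are 29.2 kcal/mol for the tert-butyl member and 28.1 kcal/mol for the cyclobutyl member, a gap of 1.1 kcal/mol with the cyclobutyl member as the lower. At B3LYP-D3(BJ)/def2-SVP one finds a barrier of 23.6 kcal/mol for the tert-butyl member and of 23.3 kcal/mol for the cyclobutyl member, a gap of 0.3 kcal/mol: too close to call. Between B3LYP/def2-SVP and B3LYP-D3(BJ)/def2-SVP the two barriers move by -5.6 kcal/mol (the tert-butyl member) and -4.8 kcal/mol (the cyclobutyl member); the gap, the cyclobutyl member's barrier less the tert-butyl member's, goes from -1.1 kcal/mol to -0.3 kcal/mol: a move of 0.8 kcal/mol. With 214 pairs of 201 reactions of this class counted, by size, the median move is 5.6 kcal/mol for a barrier and 0.4 kcal/mol for a gap, and eight gaps of ten move by 0.8 kcal/mol or less; among the 111 pairs with a called gap at B3LYP/def2-SVP the order is the same at B3LYP-D3(BJ)/def2-SVP for 100, the other way round for none and too close to call for 11; this pair is one of those counted. Turning to a further pair of the class, the gap at B3LYP-D3(BJ)/def2-SVP is estimated as the gap at B3LYP/def2-SVP, plus or minus 0.8 kcal/mol in eight cases of ten; the barriers themselves move at least twice as far: 5.6 kcal/mol in the median against 0.4 kcal/mol; none of these numbers says how accurate either level is. For this pair the gap's move is 0.8 kcal/mol: within the 0.8 kcal/mol that covers eight cases of ten; the order of the two is called at B3LYP/def2-SVP and too close to call at B3LYP-D3(BJ)/def2-SVP.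

How often such an estimate holds was counted on some computed cases of the class; for further cases it may hold less often.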